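`N#Cc1ccc([C:6]2=[C:3](C(F)(F)F)[CH2:4][O:5][C:7](=O)[CH2:8]2)cc1>>N#Cc1ccc([C:6]([C:3](C(F)(F)F)=[CH2:4])=[CH2:8])cc1.O=[C:7]=[O:5]`

`COc1ccc([C:6]2=[C:3](C(F)(F)F)[CH2:4][O:5][C:7](=O)[CH2:8]2)cc1>>COc1ccc([C:6]([C:3](C(F)(F)F)=[CH2:4])=[CH2:8])cc1.O=[C:7]=[O:5]`

The two reactions drawn here belong to one class: read from left to right, each is a retro-hetero-Diels-Alder loss of carbon dioxide from a 3,6-dihydro-2-pyranone to a diene.

The 4-cyanophenyl member and the 4-methoxyphenyl member share their reacting core: each reactant is a six-membered cyclic ester with one carbon-carbon double bond in the ring. Read round the ring, C6 is double-bonded to C3, C3 is bonded to the methylene carbon C4, C4 to the ring oxygen O5, O5 to the carbonyl carbon C7, C7 to the methylene carbon C8, and C8 back to C6. C3 bears a trifluoromethyl group, and C7 bears the carbonyl oxygen. Two bonds break in each reaction, C8-C7 and C4-O5, and no new bond joins atoms that were apart in the reactant. As drawn, C8-C6, C3-C4 and O5-C7 each rise to a double bond, and C6-C3 drops to a single bond. The products are carbon dioxide, built from C7, O5 and the carbonyl oxygen, and an open-chain diene with methylene ends at C8 and C4. The one change from member to member lies in the group on C6: a phenyl ring that carries a cyano group in the 4-cyanophenyl member and a methoxy group in the 4-methoxyphenyl member, each at the ring position opposite C6. C6 stands in neither breaking bond; it is directly bonded to C8, an end of C8-C7, and the phenyl ring lies between the cyano or methoxy group and C6.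

The kind of energy and the medium stay the same throughout: electronic energy, in the gas phase; both levels use one set of geometries, optimised at B3LYP-D3(BJ)/def2-SVP; the two barriers have the same kind of zero: the reactant at its lowest located minimum; no lower barrier is named where the two lie within 1.0 kcal/mol.

At B3LYP/def2-SVP, the 4-cyanophenyl member has a barrier of 39.9 kcal/mol and the 4-methoxyphenyl member one of 38.3 kcal/mol: the 4-methoxyphenyl member has the lower barrier, by 1.6 kcal/mol.

The 4-cyanophenyl member's barrier stands at 38.4 kcal/mol and the 4-methoxyphenyl member's at 36.9 kcal/mol at B3LYP-D3(BJ)/def2-SVP: the 4-methoxyphenyl member has the lower barrier, by 1.5 kcal/mol.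

From B3LYP/def2-SVP to B3LYP-D3(BJ)/def2-SVP the 4-cyanophenyl member's barrier moves by -1.5 kcal/mol and the 4-methoxyphenyl member's by -1.4 kcal/mol; the 4-methoxyphenyl member's barrier less the 4-cyanophenyl member's makes a gap of -1.6 kcal/mol before the change and of -1.5 kcal/mol after, a move of 0.1 kcal/mol.

Among 387 counted pairs that 306 reactions of the class form, a barrier's move has a median size of 0.9 kcal/mol, a gap's move one of 0.4 kcal/mol, and eight of ten gaps move by no more than 1.0 kcal/mol; the order that is called at B3LYP/def2-SVP, in 253 pairs, stands at B3LYP-D3(BJ)/def2-SVP in 236, is turned round in none and is too close to call in 17; this pair is one of those counted.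

When a further pair of the class is taken up, the gap at B3LYP/def2-SVP stands for the gap at B3LYP-D3(BJ)/def2-SVP, give or take 1.0 kcal/mol in eight cases of ten; the barriers themselves move at least twice as far: 0.9 kcal/mol in the median against 0.4 kcal/mol; none of these numbers says how accurate either level is.

Here the gap moves by 0.1 kcal/mol, which is within the allowance of 1.0 kcal/mol; the 4-methoxyphenyl member has the lower barrier at B3LYP/def2-SVP and at B3LYP-D3(BJ)/def2-SVP alike: the order holds.

How often such an estimate holds was counted on some computed cases of the class; for further cases it may hold less often.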